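`COC(=O)[C@@:8]12[C@](C)(OC)C[C@@H:1]([CH:9]=[CH:5]1)[O:7][C:6]2=O`

Take the drawing and read off the groups around the reacting atoms. C8 is a bridgehead and carries the methyl ester group, and right next to it stands a ring carbon with a methyl group and a methoxy group. C1, the other bridgehead, carries O7 and a hydrogen, and a methylene group stands next to it. C6 is the carbonyl carbon of the lactone bridge, bonded to C8 and to O7. Between the bridgeheads runs the double bond C5-C9, with C5 on C8 and C9 on C1.

Here is the step: `COC(=O)[C@@:8]12[C@](C)(OC)C[C@@H:1]([CH:9]=[CH:5]1)[O:7][C:6]2=O>>COC(=O)[C:8]1=[CH:5][CH:9]=[CH:1]C[C@@]1(C)OC.O=[C:6]=[O:7]`.

The step drawn here, read from left to right, is a retro-Diels-Alder loss of carbon dioxide from the bicyclic adduct of a 2-pyrone and an alkene.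

Which bonds change? Two bonds break, C8-C6 and C1-O7, so the bridge leaves as carbon dioxide. In the drawn products C8-C5 and C9-C1 rise to a double bond, C5-C9 drops to a single bond, and O7-C6 rises to a double bond.

What would you expect from these structures alone? The forecaster reasoned that the electrons would reorganise through a single cyclic transition state, and it expected one passage with no intermediate. The forecaster argued that the carbon-oxygen bond would be the weaker of the two, and it expected C1-O7 to lengthen ahead of C8-C6. The forecaster reasoned that the barrier would be one that takes heating to pass. The forecaster reasoned that a cyclohexadiene product would offer a moderate driving force, so it expected the transition state near the middle of the path.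

Now to the calculation. The level is B3LYP-D3(BJ)/def2-SVP in the gas phase and the energies are given in electronic energy, unless something else is named; a barrier is counted from the minimum at the reactant end of the path. By bond order is meant the Wiberg bond order in the IAO basis, by charge the IAO charge.

Look at C8-C6 and C1-O7 on the climb. 3% into the stretch of the path in which the bonds change, the electronic energy at B3LYP-D3(BJ)/def2-SVP in the gas phase stands at 5.9 kcal/mol above the minimum at the reactant end of the path; C8-C6 is 1.57 Å long (bond order 0.87), C1-O7 is 1.60 Å long (0.82).

Where does the transition state lie? The transition state lies at 50% of the stretch of the path in which the bonds change. For its character, the blind forecast that the transition state would be central holds: judged by how far the bond changes have come at the transition state, 54% on average (under 40% early, over 60% late), the transition state is central; the per cent of the stretch says where it lies on the way, which is another measure.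

How high is the climb? The calculation gives a 35.8 kcal/mol barrier in electronic energy above the minimum at the reactant end of the path at ωB97M-V/def2-TZVP//B3LYP-D3(BJ)/def2-SVP in the gas phase. Beside it stands a 29.0 kcal/mol barrier in electronic energy above the minimum at the reactant end of the path at B3LYP-D3(BJ)/def2-SVP in the gas phase. The blind forecast of 30.0 kcal/mol for the barrier in electronic energy above the minimum at the reactant end of the path at B3LYP-D3(BJ)/def2-SVP in the gas phase was 1.0 kcal/mol too high, which counts as a hit.

Now the two bonds that break. C1-O7 is half changed at 40% of the stretch of the path in which the bonds change, and C8-C6 is half changed at 54% of that stretch. At the transition state, C1-O7 is further along than C8-C6.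

Do you get an order for these two bonds along the path? The blind forecast that C1-O7 would change before C8-C6 along the path has the numbers leaning in its favour: they put C1-O7 ahead, though not by enough on every measure for a firm call.

And how many stages does the path have? The forecast that the path would run in one stage holds: along the path the bonds change in one stage.

Across the saddle point, read C8-C6 and C1-O7 again. 97% into the stretch of the path in which the bonds change, the electronic energy at B3LYP-D3(BJ)/def2-SVP in the gas phase stands at 7.5 kcal/mol above the minimum at the reactant end of the path; C8-C6 is 2.39 Å long (bond order 0.07), C1-O7 is 2.40 Å long (0.03).

The point at 97% of that stretch is not the path's end: its energy stands 23.2 kcal/mol above the minimum at the product end of the path. The calculation assigns the step a -15.7 kcal/mol reaction energy in electronic energy between the minima at the two ends of the path at B3LYP-D3(BJ)/def2-SVP in the gas phase.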